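Study notes for later. Start at the reactant end of the path, where every bond is still as drawn on the left: `C/[CH:2]=[N+:3](/C)[O-:1].C[C:5](C)=[CH:7]C(F)F>>C[C@@H:2]1[N:3](C)[O:1][C:5](C)(C)[C@H:7]1C(F)F`

As drawn, from left to right, this step is a 1,3-dipolar cycloaddition of a nitrone to an alkene.

In the nitrone `C/[CH:2]=[N+:3](/C)[O-:1]`, C2 carries a methyl group and a hydrogen and is double-bonded to N3. N3 carries a second methyl group, a formal plus charge and a single bond to O1, which holds the formal minus charge. In the alkene `C[C:5](C)=[CH:7]C(F)F`, C5 carries two methyl groups, C7 carries a hydrogen and the difluoromethyl group, and a double bond joins C5 and C7.

Reading across to the right side, C2 is bonded to C7 and O1 to C5, so two new bonds form: C2-C7 and O1-C5. C2-N3 drops to a single bond, and C7-C5 drops to a single bond. The product as drawn carries no formal charge on N3 or O1. Its ring has five atoms: O1, N3, C2, C7 and C5. C2 and C7 are drawn as stereocentres on the right.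

Two conventions for what comes. What follows is electronic energy at B3LYP-D3(BJ)/def2-SVP in the gas phase, with each barrier counted from the complex of the two partners, wherever nothing else is named. Bond orders are Wiberg bond orders in the IAO basis and charges are IAO charges.

Where does the transition state lie? The transition state is reached at 48% of the stretch of the path in which the bonds change.

How far apart are the atoms of C2-C7 and O1-C5 at that saddle point, and what is the energy there? 48% of the way along the stretch of the path in which the bonds change, the electronic energy at B3LYP-D3(BJ)/def2-SVP in the gas phase lies 16.5 kcal/mol above the complex of the two partners; C2-C7 measures 2.19 Å (bond order 0.38), O1-C5 measures 2.09 Å (0.35).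

How high is the climb to that saddle point? The calculation gives a barrier of 16.5 kcal/mol above the complex of the two partners, in electronic energy at B3LYP-D3(BJ)/def2-SVP in the gas phase. Next to it stands a barrier of 19.9 kcal/mol above the complex of the two partners, in electronic energy at ωB97M-V/def2-TZVP//B3LYP-D3(BJ)/def2-SVP in the gas phase.

And how far have the two forming bonds come there? At the transition state the two forming bonds stand, on average, at 39% of their change in bond order; under 40% counts as early and over 60% as late, so it is early; the per cent of the stretch measures something else, the place on the way.

The transition state on this path is endo, with the difluoromethyl group as the reference group. The path has a single stage.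

Then look again at C2-C7 and O1-C5, on the other side of the saddle point. 98% of the way along the stretch of the path in which the bonds change, the electronic energy at B3LYP-D3(BJ)/def2-SVP in the gas phase lies 11.8 kcal/mol below the complex of the two partners; C2-C7 measures 1.62 Å (bond order 0.92), O1-C5 measures 1.59 Å (0.84). From the point at 98% of that stretch the energy has 6.6 kcal/mol yet to fall to the minimum at the product end of the path. Over the whole path the calculation gives a -18.4 kcal/mol reaction energy between the minima at the two ends of the path, in electronic energy at B3LYP-D3(BJ)/def2-SVP in the gas phase.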